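The bonds to make and break stand in the drawing of the step: `C[Se@@:7](=[O:2])[C:1](C)(C)[CH2:9]C(=O)C(F)(F)F>>C[Se:7][OH:2].C[C:1](C)=[CH:9]C(=O)C(F)(F)F`. The step drawn here, read from left to right, is a selenoxide syn elimination. One bond forms, H9-O2, and two break, H9-C9 and C1-Se7, while C9-C1 rises to a double bond. The left side is a single molecule. Se7 carries a methyl group, a double bond to O2 and a single bond to C1, and it is drawn with a defined configuration. C1 has no hydrogen: it bears two methyl groups, Se7 and C9. C9 is a methylene carbon lying between C1 and a carbonyl group, and its two hydrogens are H9 and one unnamed hydrogen. The carbonyl carbon bears a trifluoromethyl group on its other side. Counted along the drawn bonds, O2, Se7, C1, C9 and H9 make a chain of five atoms, and the two ends of that chain are the atoms joined by H9-O2. Two molecules stand on the right. In one, O2 bears the former H9 and is singly bound to Se7. In the other, C1 and C9 are the alkene carbons, C1 with its two methyl groups and C9 with one hydrogen and the carbonyl group, which now stands directly on the double bond. In the steps of this class one molecule passes through the saddle point; either barrier is a height above the reactant at its lowest located minimum; energies, harmonic frequencies and geometries are from B3LYP-D3(BJ)/def2-SVP, the gas ideal, 1 atm, 298.15 K. A free energy of activation holds more than the electronic barrier: the changes in zero-point energy and thermal enthalpy, and the entropy change times minus the temperature. A correction of -2.1 kcal/mol leads from this step's barrier of 6.1 kcal/mol in electronic energy to 4.0 kcal/mol in free energy. Among 158 steps of this class the correction runs from -4.4 kcal/mol to -2.9 kcal/mol in four cases of five, with -3.6 kcal/mol as its median; the step told here lies over that range. With 3.6 kcal/mol taken off, the electronic barrier met the barrier in free energy within 0.8 kcal/mol in at least four of five counted steps; the same serves for a further step of the class. On this step the rule predicts 2.5 kcal/mol, the calculation finds 4.0 kcal/mol, 1.5 kcal/mol away, outside the margin.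

How often such an estimate holds was counted on some computed cases of the class; for further cases it may hold less often.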